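The cyclobutyl member: `C1CC(/[N:4]=[CH:5]/[C:1]2=[C:6]([CH3:8])CCC2)C1>>C1CC([NH:4]/[CH:5]=[C:1]2/CCC[C:6]2=[CH2:8])C1`

The 2-fluorophenyl member: `Fc1ccccc1/[N:4]=[CH:5]/[C:1]1=[C:6]([CH3:8])CCC1>>Fc1ccccc1[NH:4]/[CH:5]=[C:1]1/CCC[C:6]1=[CH2:8]`

Taken from left to right as drawn, each of the two reactions is a [1,5] sigmatropic shift of hydrogen from a methyl group, cis to the imine carbon and facing the lone pair of nitrogen, to the nitrogen of a 1-azadiene, giving a dienamine.

What stays the same in both reactions: the reacting chain from N4 to C8 and the ring that carries part of it. Left-hand side, each member: an imine with N4 double-bonded to C5, C5 bonded to C1, C1 double-bonded to C6, and C6 carrying the methyl carbon C8, with H8 as one of its three hydrogens. C1 and C6 are neighbours in the ring. That ring is a five-membered carbocycle, closed by three methylene carbons. Right-hand side, each member: the dienamine, its two carbon-carbon double bonds both exocyclic to the ring.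

Bond changes, the same for both members. The new bond is H8-N4, and H8-C8 is gone. C8-C6 rises to a double bond, which makes C8 a terminal methylene, and C1-C5 rises to a double bond as well. C6-C1 drops to a single bond, and C5-N4 drops to a single bond.

The one group changed is the one on N4. In the cyclobutyl member it is a cyclobutyl ring, joined through one ring carbon. In the 2-fluorophenyl member it is a benzene ring, joined through one ring carbon, with fluorine on the ring carbon next to that one. On both sides of each reaction the group stands directly on N4, an atom whose bonds change. The fluorine stands further off, with two ring carbons between it and N4.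

One definition serves both members: right-hand side less left-hand side, taken between the reactant and the product, each at its lowest located minimum; the four numbers rest on the structures optimised at B3LYP-D3(BJ)/def2-SVP; neither the kind of energy nor the medium changes: each number is an electronic reaction energy in the gas phase; a difference of 1.0 kcal/mol or less is too close to call; above that, the lower reaction energy is the more negative or less positive one.

The cyclobutyl member's reaction energy at B3LYP-D3(BJ)/def2-SVP amounts to 6.7 kcal/mol, the 2-fluorophenyl member's to 3.7 kcal/mol: a difference of 3.0 kcal/mol, and the 2-fluorophenyl member lies lower.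

The reaction energies at B3LYP-D3(BJ)/def2-TZVP are 7.3 kcal/mol (the cyclobutyl member) and 4.8 kcal/mol (the 2-fluorophenyl member), so that the 2-fluorophenyl member lies 2.5 kcal/mol lower.

The difference, the 2-fluorophenyl member's reaction energy less the cyclobutyl member's, is what a formal exchange would cost or give: the 2-fluorophenyl member's reaction forwards together with the cyclobutyl member's backwards.

The step from B3LYP-D3(BJ)/def2-SVP to B3LYP-D3(BJ)/def2-TZVP changes the reaction energy of the cyclobutyl member by +0.6 kcal/mol and that of the 2-fluorophenyl member by +1.1 kcal/mol; the difference reads -3.0 kcal/mol at B3LYP-D3(BJ)/def2-SVP and -2.5 kcal/mol at B3LYP-D3(BJ)/def2-TZVP and so changes by 0.5 kcal/mol.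

From 134 reactions of this class 161 pairs were formed and counted: signs aside, the median is 0.4 kcal/mol for a reaction energy's shift and 0.4 kcal/mol for a difference's change, and 1.1 kcal/mol bounds the change in eight pairs out of ten; a lower member is named at B3LYP-D3(BJ)/def2-SVP in 106 pairs; at B3LYP-D3(BJ)/def2-TZVP that member stays lower in 95, gives way in none, and the call is too close in 11; this pair was itself counted for the class.

In the case of one more pair from this class, no correction is applied: the difference at B3LYP-D3(BJ)/def2-SVP is taken over at B3LYP-D3(BJ)/def2-TZVP, and eight times out of ten that misses by 1.1 kcal/mol or less; of the 106 ranked pairs the ranking survives in 95; here the difference is no steadier than a single reaction energy, whose median shift is 0.4 kcal/mol against 0.4 kcal/mol; the 1.1 kcal/mol reflects how the differences scatter, not how accurate either level is.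

In this pair the difference changes by 0.5 kcal/mol, within the rule's 1.1 kcal/mol; and the 2-fluorophenyl member keeps the lower reaction energy from B3LYP-D3(BJ)/def2-SVP to B3LYP-D3(BJ)/def2-TZVP.

How often such an estimate holds was counted on some computed cases of the class; for further cases it may hold less often.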